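`[CH2:7]=[CH2:5].C=C[CH2:6][NH2:2]`

What sits at the reacting atoms in this pair? You have allylamine, where C6 carries an amino group, a vinyl group and two hydrogens, and you have ethene, whose two methylene ends, C5 and C7, carry hydrogens and nothing else: `[CH2:7]=[CH2:5].C=C[CH2:6][NH2:2]>>[CH3:7][CH3:5].[H]/[N:2]=[CH:6]\C=C`. A class here gathers steps in which the same bonds change; in this step two carbon-hydrogen bonds form, a carbon-hydrogen bond breaks, a hydrogen-nitrogen bond breaks, a carbon-nitrogen single bond becomes a double bond and a carbon-carbon double bond becomes a single bond; its fellow members are steps that start from two molecules, from a public data set, recomputed here. For the class it counts which bonds change and which of them share an atom, nothing else in the molecules; no member has more than 10 non-hydrogen atoms.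

Start with the amine. Its nitrogen, N2, is bound to C6 and bears two hydrogens, and H2 is the one that leaves. On C6 the hydrogen that leaves is H6. Where do these two hydrogens go? You can read that off the labels. H6-C6 breaks and C5-H6 forms; H2-N2 breaks and C7-H2 forms. Which atoms are left short of a bond? C6 and N2, neighbours in the amine, and C6-N2 rises to a double bond. What happens in the ethene? C5-C7 drops to a single bond. And the shape of the crossing? At the saddle point the reacting atoms form a ring of six atoms: C5, H6, C6, N2, H2 and C7. What is new in the products? Ethene has become ethane, and the amine has become an imine: C6 bears one hydrogen and the vinyl group, N2 bears one hydrogen, and the new carbon-nitrogen double bond stands next to the vinyl group.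

Gas phase, electronic energies, barriers from the separated molecules; the geometries come from B3LYP-D3(BJ)/def2-SVP. The barrier of this step: 34.3 kcal/mol at B3LYP/def2-SVP; 29.7 kcal/mol at B3LYP-D3(BJ)/def2-SVP; the move, -4.6 kcal/mol. Its class, 62 steps computed alike, has a median of -5.6 kcal/mol for that change, with eight of ten from -6.9 kcal/mol to -4.6 kcal/mol: this step lies at the upper edge of that span. For a next step computed alike expect the barrier at B3LYP-D3(BJ)/def2-SVP within 1.3 kcal/mol of its barrier at B3LYP/def2-SVP plus the class's median: eight of ten or more of the counted steps lay inside. If nothing is added, this step's barrier at B3LYP/def2-SVP is 4.6 kcal/mol off the one at B3LYP-D3(BJ)/def2-SVP; once the median is added the distance is 1.0 kcal/mol (the sum: 28.7 kcal/mol): within the allowance. This step is one of the 62 steps counted. This step's barrier is better taken from ωB97M-V/def2-TZVP, which on the same geometries gives 42.0 kcal/mol.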